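In `C[C:3]#[N+:2][CH-:9]/[CH:6]=[C:1](/c1ccccc1Cl)[CH3:5]>>C/[CH:3]=[N:2]/[CH:9]=[CH:6]\[C:1](c1ccccc1Cl)=[CH2:5]`, one bond has to be made, H5-C3, and one has to be broken, H5-C5. The step drawn here, read from left to right, is a [1,6] shift of hydrogen from a methyl group, cis to the dipole on the far carbon of the vinyl group, to the nitrile carbon of a C-vinyl nitrile ylide, giving a 2-azatriene. The atom H5 starts on the methyl carbon C5 and ends on the nitrile carbon C3, and the chain between those two carbons runs through C1, C6, C9 and N2. The drawing shows what else has to change along that chain. C5-C1 rises to a double bond, C6-C9 rises to a double bond, C1-C6 drops to a single bond, and N2-C3 drops from a triple to a double bond. The drawn reactant carries a formal positive charge on N2 and a formal negative charge on C9, and the drawn product carries neither.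

How high is the saddle point between these two structures? And how many correct numbers can stand for that one saddle point, once the kind of energy and the starting point of the count are open to choice?

A common convention comes first: unless something else is named, an energy here is an electronic energy at ωB97M-V/def2-TZVP on geometries from B3LYP-D3(BJ)/def2-SVP in the gas phase and a barrier is counted from the reactant at its lowest located minimum. On that footing, the calculation finds a 14.2 kcal/mol barrier at ωB97M-V/def2-TZVP//B3LYP-D3(BJ)/def2-SVP in the gas phase, in electronic energy, above the reactant at its lowest located minimum.

What happens when the bare electronic energy gives way to the next kind of energy? Zero-point energy enters here, and the saddle point then stands behind a 12.1 kcal/mol barrier at ωB97M-V/def2-TZVP//B3LYP-D3(BJ)/def2-SVP in the gas phase, in electronic energy with zero-point energy, above the reactant at its lowest located minimum. A parallel comparison exists for this kind of energy: going from electronic energy to electronic energy with zero-point energy at B3LYP-D3(BJ)/def2-SVP in the gas phase lowers the barrier, counted from the reactant at its lowest located minimum, by 2.1 kcal/mol. Enthalpy comes next, with an 11.1 kcal/mol barrier at ωB97M-V/def2-TZVP//B3LYP-D3(BJ)/def2-SVP in the gas phase, in enthalpy, above the reactant at its lowest located minimum. Its own comparison runs in the same form: going from electronic energy to enthalpy at B3LYP-D3(BJ)/def2-SVP in the gas phase lowers the barrier, counted from the reactant at its lowest located minimum, by 3.1 kcal/mol.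

Free energy is the third kind, and the computed value is a 13.9 kcal/mol barrier at ωB97M-V/def2-TZVP//B3LYP-D3(BJ)/def2-SVP in the gas phase, in free energy (harmonic, 1 atm), above the reactant at its lowest located minimum. Here too a comparison is available: going from electronic energy to free energy (harmonic, 1 atm) at B3LYP-D3(BJ)/def2-SVP in the gas phase moves the barrier, counted from the reactant at its lowest located minimum, by 0.3 kcal/mol: the two values count as about the same. The treatment of the low modes comes next and gives a 13.5 kcal/mol barrier at ωB97M-V/def2-TZVP//B3LYP-D3(BJ)/def2-SVP in the gas phase, in free energy (low modes after Grimme, 1 atm), above the reactant at its lowest located minimum. For that treatment, going from electronic energy to free energy (low modes after Grimme, 1 atm) at B3LYP-D3(BJ)/def2-SVP in the gas phase moves the barrier, counted from the reactant at its lowest located minimum, by 0.7 kcal/mol: the two values count as about the same.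

One choice remains within free energy. The standard state of a free energy for a dissolved species is the reference concentration at which that species is taken to stand. With that reference, the harmonic treatment gives a 13.9 kcal/mol barrier at ωB97M-V/def2-TZVP//B3LYP-D3(BJ)/def2-SVP in the gas phase, in free energy (harmonic, 1 M), above the reactant at its lowest located minimum. The treatment of the low modes gives a 13.5 kcal/mol barrier at ωB97M-V/def2-TZVP//B3LYP-D3(BJ)/def2-SVP in the gas phase, in free energy (low modes after Grimme, 1 M), above the reactant at its lowest located minimum.

From where is the climb counted? Every value so far starts from the reactant at its lowest located minimum. The path itself begins at a minimum of its own, and from that point the calculation has a 12.5 kcal/mol barrier at ωB97M-V/def2-TZVP//B3LYP-D3(BJ)/def2-SVP in the gas phase, in electronic energy, above the minimum at the reactant end of the path.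

Where does the step lead, once H5 has reached C3? The step has a reaction energy of -16.3 kcal/mol at B3LYP-D3(BJ)/def2-SVP in the gas phase, in electronic energy, between the minima at the two ends of the path. It also has a reaction energy of -23.4 kcal/mol at ωB97M-V/def2-TZVP//B3LYP-D3(BJ)/def2-SVP in the gas phase, in electronic energy, between the minima at the two ends of the path.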